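`[CH3:6][OH:7].COC[C:3](C(C)C)=[O:1]`

Let us start at the board with what the drawing gives us. C3 is a carbonyl carbon, double-bonded to O1, and it carries an isopropyl group on one side and a methoxymethyl group on the other. C6 is the one carbon of the alcohol, bonded to O7, to H6 and to two other hydrogens, and O7 carries H7. We write the step as `[CH3:6][OH:7].COC[C:3](C(C)C)=[O:1]>>[CH2:6]=[O:7].COC[C@@H:3](C(C)C)[OH:1]`. As drawn, from left to right, this step is an uncatalysed transfer of two hydrogens from an alcohol to a carbonyl group.

Reading the drawing, H6 moves from C6 to C3 and H7 moves from O7 to O1. So the bonds H6-C3 and H7-O1 form, and H6-C6 and O7-H7 break. C6-O7 rises to a double bond and C3-O1 drops to a single bond.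

What would one expect from these structures alone? The forecaster reasoned that the alcohol would be a weak hydride donor. It argued that the two groups on C3 would add to the cost of attaching H6 there. The forecaster inferred a value for the barrier from those costs. The forecaster pictured H7 pointing at O1 in the complex. It reasoned that H7-O1 would change before H6-C3. It judged the step to be uphill, and it concluded that the transition state would be late. The forecaster expected one stage through one transition state.

Now we walk the path from the reactant end, and we need our terms before any number. Unless something else is named, an energy here is an electronic energy at B3LYP-D3(BJ)/def2-SVP in the gas phase, and a barrier is counted from the complex of the two partners. Charges are IAO charges and bond orders are Wiberg bond orders in the IAO basis.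

We begin with the four bonds around H6 and H7: at 4% of the stretch of the path in which the bonds change the electronic energy at B3LYP-D3(BJ)/def2-SVP in the gas phase is 10.4 kcal/mol above the complex of the two partners, with H6-C3 at 1.94 Å (bond order 0.04), H7-O1 at 1.61 Å (0.11), H6-C6 at 1.11 Å (0.91), O7-H7 at 0.98 Å (0.76).

Where does the transition state lie, and how do the four bonds stand there? The transition state lies at 44% of the stretch of the path in which the bonds change. At 44% of the stretch of the path in which the bonds change the electronic energy at B3LYP-D3(BJ)/def2-SVP in the gas phase is 31.8 kcal/mol above the complex of the two partners, with H6-C3 at 1.34 Å (bond order 0.45), H7-O1 at 1.16 Å (0.48), H6-C6 at 1.34 Å (0.48), O7-H7 at 1.23 Å (0.40). Taking the bond orders at that point, the blind forecast that the transition state would be late does not hold: the four forming and breaking bonds have made 52% of their change in bond order at the transition state, on average: by that measure (under 40% early, over 60% late) it is central; where it lies on the way, in per cent of the stretch, is another measure.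

How high is this transition state? The climb comes out as a barrier in electronic energy above the complex of the two partners at ωB97M-V/def2-TZVP//B3LYP-D3(BJ)/def2-SVP in the gas phase that comes to 36.5 kcal/mol. Beside it stands a barrier in electronic energy above the complex of the two partners at B3LYP-D3(BJ)/def2-SVP in the gas phase that comes to 31.8 kcal/mol. The blind forecast of 40.0 kcal/mol for the barrier in electronic energy above the complex of the two partners at B3LYP-D3(BJ)/def2-SVP in the gas phase was 8.2 kcal/mol too high.

Do H7-O1 and H6-C3 change one after the other? The blind forecast that H7-O1 would change before H6-C3 along the path does not hold: along the path H7-O1 and H6-C3 change together. H7-O1 and O7-H7 are about equally far along at the transition state, and H6-C6 and H6-C3 are about equally far along at the transition state. The blind forecast that the path would run in one stage holds: the path has a single stage.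

Next we return to the same four bonds: at 74% of the stretch of the path in which the bonds change the electronic energy at B3LYP-D3(BJ)/def2-SVP in the gas phase is 20.8 kcal/mol above the complex of the two partners, with H6-C3 at 1.12 Å (bond order 0.81), H7-O1 at 0.98 Å (0.75), H6-C6 at 1.69 Å (0.12), O7-H7 at 1.63 Å (0.12). At 74% of that stretch the path is not yet at its end: the energy there lies 11.4 kcal/mol above the minimum at the product end of the path. The calculation gives a reaction energy in electronic energy between the minima at the two ends of the path at B3LYP-D3(BJ)/def2-SVP in the gas phase that comes to 9.4 kcal/mol.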